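`CC(=O)/[CH:1]=[N+:6](/C)[O-:2].[CH2:4]=[CH2:5]`

Two bonds have to be made here, C1-C4 and O2-C5, and no bond is cut outright. The partners are `CC(=O)/[CH:1]=[N+:6](/C)[O-:2]`, which carries an acetyl group on C1 and a methyl group on N6, and plain ethylene, `[CH2:4]=[CH2:5]`. C1 is drawn with a double bond to N6, and N6 bears a formal positive charge next to the negative charge on O2. The ring that comes out is `CC(=O)[C@H:1]1[N:6](C)[O:2][CH2:5][CH2:4]1`, a saturated ring of five atoms in which C1, C4, C5, O2 and N6 are linked in a circle.

Reading the drawings side by side, C1-N6 drops to a single bond and C4-C5 drops to a single bond as well. The formal charges on N6 and O2 are gone in the product. At the transition state the reacting atoms form a ring of five atoms, and the carbonyl of the acetyl group is turned s-trans to the reacting C1-N6 double bond.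

That leaves the questions a bench chemist wants settled. Do the carbon-carbon bond and the carbon-oxygen bond close in one go, or does one end of the ethylene get caught while the other waits? Where on the way does the top of the hill lie? How high is it?

Two conventions come in at this point. For what is counted as bonding, the bond orders are of Wiberg's kind, in the IAO basis. For the heights, energies are given in electronic energy at B3LYP-D3(BJ)/def2-SVP in the gas phase, unless something else is named, and a barrier is counted from the complex of the two partners.

The place to look is the top of the hill, at the two gaps between the ethylene carbons and the ends of the other partner. As for its position, the transition state lies at 50% of the stretch of the path in which the bonds change. In the computed path, 50% into the stretch of the path in which the bonds change, the electronic energy at B3LYP-D3(BJ)/def2-SVP in the gas phase stands at 13.4 kcal/mol above the complex of the two partners; C1-C4 is 2.17 Å long (bond order 0.39), O2-C5 is 2.07 Å long (0.38).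

On the matter of sequence, along the path C1-C4 and O2-C5 change together.

The height of the hill is the number that decides how one plans around this step. The geometry's own method gives a barrier in electronic energy above the complex of the two partners at B3LYP-D3(BJ)/def2-SVP in the gas phase that comes to 13.4 kcal/mol. A second energy evaluation on the same geometry yields a barrier in electronic energy above the complex of the two partners at ωB97M-V/def2-TZVP//B3LYP-D3(BJ)/def2-SVP in the gas phase that comes to 15.8 kcal/mol.

What remains is the product end of the path. The thing to check there is how the two new links of the ring stand, and where the energy has gone relative to the starting pair. Close to the end, 96% into the stretch of the path in which the bonds change, the electronic energy at B3LYP-D3(BJ)/def2-SVP in the gas phase stands at 15.5 kcal/mol below the complex of the two partners; C1-C4 is 1.64 Å long (bond order 0.91), O2-C5 is 1.58 Å long (0.87).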